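Which bonds have to be made and broken in `C=[CH:8]C.C[N:5](C)[C:9](=O)O>>C=[C:8](C)[N:5](C)C.O=[CH:9]O`, how far does the barrier of this step differ between two kinds of calculation, and what does that leave to allow for on a next step of its class? The steps of one class all share one pattern of changing bonds between the same elements; in this step a carbon-hydrogen bond forms, a carbon-nitrogen bond forms, a carbon-hydrogen bond breaks and a carbon-nitrogen bond breaks; the members are steps that start from two molecules, taken from a public data set and computed anew. In the steps of one class the same bonds change and the same ones share an atom; the members have at most 9 non-hydrogen atoms. C9-H8 and N5-C8 are the two bonds to be made; C8-H8 and N5-C9 are the two to be broken. One reactant is propene, `C=[CH:8]C`. Its central carbon C8 carries H8, its only hydrogen, and a methyl group, and it is double-bonded to the terminal methylene carbon. The other reactant is dimethylcarbamic acid, `C[N:5](C)[C:9](=O)O`. Its nitrogen N5 carries two methyl groups and no hydrogen, and its carbon C9 carries a carbonyl oxygen and a hydroxyl group. At the saddle point, C8, H8, C9 and N5 form a ring of four atoms. The new N5-C8 bond gives the enamine `C=[C:8](C)[N:5](C)C`, in which C8 bears the dimethylamino group. The new C9-H8 bond gives formic acid, `O=[CH:9]O`, in which C9 bears the former H8 beside its two oxygens. On geometries from B3LYP-D3(BJ)/def2-SVP throughout: electronic energies in the gas phase, with barriers from the separated molecules. This step's barrier is 88.4 kcal/mol at M06-2X/def2-TZVP and 89.3 kcal/mol at ωB97M-V/def2-TZVP: it moves by +0.9 kcal/mol. For that change the class's median is +1.0 kcal/mol over 60 steps computed alike; eight of ten lie between -0.5 kcal/mol and +1.5 kcal/mol; this step lies inside that span. Here the allowance outweighs the class's median move, +1.0 kcal/mol; for a next step computed alike expect the barrier at ωB97M-V/def2-TZVP within 1.5 kcal/mol of its barrier at M06-2X/def2-TZVP plus the class's median: the sum lay that near in eight of ten or more of the steps counted. Taken as it is, this step's barrier at M06-2X/def2-TZVP misses the one at ωB97M-V/def2-TZVP by 0.9 kcal/mol; with the median added it reads 89.4 kcal/mol and misses by 0.1 kcal/mol: within the allowance. The 60 steps counted include this step.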